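How high is the barrier for this step at rhodium? Here is the step, start and end together: `[Rh+2:5]<-1<-2<-3<-4(<-[cH]5[cH]4[cH]3[cH-]2[cH]51)(<-[n:6]1c([nH]c(c2c(cc(nc12)C)C)=O)-c1[cH:3]c(OC)c(OC)c(c1)OC)[O:2]C(C(C)(C)C)=[O:1]>>[Rh+2:5]<-1<-2<-3<-4<-5(<-[O:2]=C(C(C)(C)C)[OH:1])(<-[cH]6[cH]4[cH-]3[cH]2[cH]16)[c:3]1c(cc(c(c1OC)OC)OC)-c1[n:6]5c2c(c(=O)[nH]1)c(cc(C)n2)C`

The source of energies and coordinates is OrbMol v2 (a neural network potential). First job: read the drawing. Arrows in the drawing mark atoms through which ligands lend electrons to the metal, and arrows from neighbouring carbons stand together for one side-on hold. In the starting complex Rh5 carries cyclopentadienyl and pivalate. Rh5 also holds N6, a ring nitrogen in a pair of fused six-membered rings, and the carbon beside N6 carries a benzene ring with three methoxy groups. C3 is a carbon of that benzene ring, next to the junction, and H3 sits on it. The pivalate reaches the metal through O2, while O1 stands unattached.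

How near to the metal does C3 sit before anything happens? At the start C3 is within reach of Rh5, a contact that is not drawn. Which atoms move? As drawn, Rh5-C3 and H3-O1 form, and C3-H3 breaks. What happens here is a carbon-hydrogen cleavage at rhodium in which a bound carboxylate takes the hydrogen.

The drawing leaves two things open. How far along is each bond at the transition state, and does the metal keep its grip on N6 and O2? Rh5-C3 measures 2.19 Å at the saddle point, against 2.40 Å at the start and 2.03 Å at the end. C3-H3 passes from 1.09 Å at the start to 1.27 Å in the transition state. H3-O1 moves from 1.38 Å in the transition structure to 0.98 Å at the end. At the transition state the angle C3-H3-O1 comes to 166°. Rh5-N6 passes from 2.10 Å through 2.11 Å at the transition state to 2.09 Å. At the transition state Rh5-O2 is 2.07 Å; it is 2.04 Å at the start and 2.14 Å at the end. The angle O2-Rh5-C3 measures 98° at the transition state. The angle N6-Rh5-C3 is 77° at the transition state and 78° at the end.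

In the end form, Rh5, C3 and N6 share a five-membered ring, and the pivalate has turned into pivalic acid, still on Rh5, with O2 now its carbonyl oxygen.

Now the energies, with some bookkeeping first. The whole is a cation with one charge, treated without a counterion. OrbMol v2 was fitted to ωB97M-V/def2-TZVPD, and a small network taught at this level on similar steps corrected the electronic energies. Zero-point energy is missing from the electronic energies, while a hydrogen moves in this step. Barriers start from the starting form, as gas-phase electronic energy. The step has to clear a barrier that comes to 4.3 kcal/mol. One initial conformer underlies the barrier. The barrier starts from the form with one free carboxylate arm, not from the chelate. The end lies 13.2 kcal/mol below the start. From there the step faces a barrier of 17.5 kcal/mol for the way back.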